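Student: If a paper quotes a barrier for this fragmentation, how far does that number depend on the level at which it was obtained?

Tutor: Let us begin with the molecule itself, `[H]/N=[CH:8]/[CH:9](C)[C:6](=[O:4])[N:3](C)O`. C9 is the central carbon. It carries a methyl group, the imine carbon C8 on one side and the carbonyl carbon C6 on the other. C6 is double-bonded to O4 and single-bonded to N3, and N3 bears a methyl group and a hydroxyl group. C8 holds one hydrogen and is double-bonded to an imine nitrogen that has a hydrogen of its own.

Now look at the products, `C[CH:9]=[C:6]=[O:4]` and `[H]/N=[CH:8]/[N:3](C)O`. N3 has left the carbonyl carbon and is attached to the imine carbon. Read as bonds: N3-C8 forms, C9-C8 breaks and N3-C6 breaks. In the same step C9-C6 rises to a double bond, which leaves C9, C6 and O4 as the chain of the first product. At the saddle point, N3, C6, C9 and C8 form a ring of four reacting atoms, and O4 lies outside that ring, attached to C6.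

The saddle point and the minima on both sides of it were optimised at B3LYP-D3(BJ)/def2-SVP. Every other level enters as a single point on those geometries. That leaves two things to ask. How high is the barrier at each level? And by how much does each other level differ from the geometry's own?

A convention comes before any energy: unless something else is named, an energy here is an electronic energy at B3LYP-D3(BJ)/def2-SVP in the gas phase, and a barrier is counted from the minimum at the reactant end of the path.

For the height of the climb out of the reactant minimum, on the geometries optimised at B3LYP-D3(BJ)/def2-SVP, the saddle point's and those of the minima on both sides, the barrier in electronic energy above the minimum at the reactant end of the path in the gas phase comes to 67.7 kcal/mol at B3LYP-D3(BJ)/def2-SVP, 68.6 kcal/mol at B3LYP/def2-SVP, 67.6 kcal/mol at M06-2X/def2-TZVP and 67.9 kcal/mol at ωB97M-V/def2-TZVP.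

The reaction energy deserves a paragraph of its own. The geometry's own level yields a reaction energy in electronic energy between the minima at the two ends of the path at B3LYP-D3(BJ)/def2-SVP in the gas phase that comes to 26.2 kcal/mol. Next is a reaction energy in electronic energy between the minima at the two ends of the path at B3LYP/def2-SVP//B3LYP-D3(BJ)/def2-SVP in the gas phase that comes to 24.6 kcal/mol. The third level has a reaction energy in electronic energy between the minima at the two ends of the path at M06-2X/def2-TZVP//B3LYP-D3(BJ)/def2-SVP in the gas phase that comes to 25.9 kcal/mol. The fourth has a reaction energy in electronic energy between the minima at the two ends of the path at ωB97M-V/def2-TZVP//B3LYP-D3(BJ)/def2-SVP in the gas phase that comes to 27.2 kcal/mol.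

Now the second question, the shifts in the barrier, taken level by level in the same sequence. With the dispersion term left off, going from B3LYP-D3(BJ)/def2-SVP to B3LYP/def2-SVP//B3LYP-D3(BJ)/def2-SVP, in electronic energy in the gas phase, moves the barrier, counted from the minimum at the reactant end of the path, by 0.9 kcal/mol, which counts as about the same. For the next level in the series, going from B3LYP-D3(BJ)/def2-SVP to M06-2X/def2-TZVP//B3LYP-D3(BJ)/def2-SVP, in electronic energy in the gas phase, moves the barrier, counted from the minimum at the reactant end of the path, by 0.1 kcal/mol, which counts as about the same. Finally, going from B3LYP-D3(BJ)/def2-SVP to ωB97M-V/def2-TZVP//B3LYP-D3(BJ)/def2-SVP, in electronic energy in the gas phase, moves the barrier, counted from the minimum at the reactant end of the path, by 0.3 kcal/mol, which counts as about the same.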